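`Clc1ccccc1[C:1]#[N+:5][O-:6].C[C:4]#[CH:2]>>C[c:4]1[o:6][n:5][c:1](-c2ccccc2Cl)[cH:2]1`

`Clc1ccccc1[C:1]#[N+:5][O-:6].FC(F)(F)[C:4]#[CH:2]>>FC(F)(F)[c:4]1[o:6][n:5][c:1](-c2ccccc2Cl)[cH:2]1`

As drawn, from left to right, either reaction is a 1,3-dipolar cycloaddition of a nitrile oxide to an alkyne.

The single change between the two structures is the group on C4: a methyl group in the methyl member, a trifluoromethyl group in the trifluoromethyl member. The rest of the drawing is common to both. The nitrile oxide is the same molecule in each case, a chain of C1, N5 and O6 with a triple bond C1-N5, a formal positive charge on N5 and a formal negative charge on O6. C1 carries a phenyl ring, and that ring bears a chlorine atom on the carbon adjacent to the point of attachment. The partner in each case is a terminal alkyne, with a triple bond C2-C4 and a hydrogen on C2.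

In both members two bonds form, C1-C2 and O6-C4, and no bond breaks outright as drawn. C1-N5 and C2-C4 drop to double bonds. The changed group sits directly on a reacting atom: C4 is one end of the new bond O6-C4, and the group's own atoms belong to neither new bond. Each product is a neutral isoxazole, a ring of five atoms running O6, N5, C1, C2, C4, with the chlorophenyl ring on C1, hydrogen on C2 and the member's own group on C4.

Electronic energy and the level B3LYP-D3(BJ)/def2-SVP apply to every barrier here; the geometries come from the gas phase for both media; the two barriers have the same kind of zero: the separated molecules; gaps of 1.0 kcal/mol or less are left uncalled. In the gas phase one finds a barrier of 11.1 kcal/mol for the methyl member and of 9.4 kcal/mol for the trifluoromethyl member; the gap is 1.7 kcal/mol, and the lower barrier is the trifluoromethyl member's. For the methyl member the barrier in a conductor-like polarizable continuum model of toluene is 12.1 kcal/mol, for the trifluoromethyl member it is 9.8 kcal/mol; the gap is 2.3 kcal/mol, and the lower barrier is the trifluoromethyl member's. The methyl member's barrier moves by +1.0 kcal/mol from the gas phase to the conductor-like model of toluene, the trifluoromethyl member's by +0.4 kcal/mol; taken as the trifluoromethyl member's barrier less the methyl member's, the gap is -1.7 kcal/mol in the gas phase and -2.3 kcal/mol in the conductor-like model of toluene, a move of 0.6 kcal/mol. Across 244 counted pairs of 171 reactions in this class, a barrier's move has a median size of 1.1 kcal/mol, a gap's move one of 0.2 kcal/mol, and eight of ten gaps move by no more than 0.5 kcal/mol; the order that is called in the gas phase, in 130 pairs, stands in the conductor-like model of toluene in 116, is turned round in none and is too close to call in 14; this pair is one of those counted. When a further pair of the class is taken up, take the gap in the gas phase as the estimate of the gap in the conductor-like model of toluene, usually to within 0.5 kcal/mol; a single barrier is another matter: its median move, 1.1 kcal/mol, is at least twice the gap's, 0.2 kcal/mol; none of these numbers says how accurate the continuum model is. With 0.6 kcal/mol, the move of this pair's gap lies beyond the allowance of 0.5 kcal/mol; the pair's order holds: the trifluoromethyl member has the lower barrier in the gas phase and in the conductor-like model of toluene.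

How often such an estimate holds was counted on some computed cases of the class; for further cases it may hold less often.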